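Start with what sits on the reacting carbons. The diene `CC[c:7]1[cH:1][cH:3][cH:2]o1` is a five-membered ring with one oxygen; C7 carries the ethyl group and C2 carries only a hydrogen, and both are bonded to the ring oxygen. In the partner `N#C/[CH:9]=[CH:4]/Cl`, C9 bears the cyano group and C4 bears the chlorine, on opposite sides of the double bond. The product `CC[C@@:7]12[CH:1]=[CH:3][C@@H:2](O1)[C@@H:9](C#N)[C@@H:4]2Cl` shows what has to happen. C7-C4 forms and C2-C9 forms. C7-C1 drops to a single bond, C3-C2 drops to a single bond, C4-C9 drops to a single bond, and C1-C3 rises to a double bond. The reacting atoms make a ring of six at the transition state, which is exo.

From the structures alone, the forecaster reasoned that the cyano group would make the alkene a willing partner for the ring. It thought that joining the cyano-bearing carbon to the unsubstituted ring carbon should be the poorer pairing and should cost something. The forecaster argued that the ring would give up its special stabilisation on the way, and it expected this to keep the barrier from being small. For the product, the forecaster judged that two new single bonds should pay back only part of that loss, so it expected a reaction that releases some energy; this reasoning is mistaken, since energy is released only if the new bonds more than repay the loss.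

A convention comes before any energy: the level is ωB97M-V/def2-TZVP//B3LYP-D3(BJ)/def2-SVP in the gas phase and the energies are given in electronic energy, unless something else is named; a barrier is counted from the separated molecules. The saddle point then has a barrier in electronic energy above the separated molecules at ωB97M-V/def2-TZVP//B3LYP-D3(BJ)/def2-SVP in the gas phase that comes to 18.5 kcal/mol. On the height of the climb, the blind forecast of 21.0 kcal/mol for the barrier in electronic energy above the separated molecules at ωB97M-V/def2-TZVP//B3LYP-D3(BJ)/def2-SVP in the gas phase was 2.5 kcal/mol too high. Across the whole step the calculation finds a -16.1 kcal/mol reaction energy in electronic energy between the separate, relaxed molecules of the two sides at ωB97M-V/def2-TZVP//B3LYP-D3(BJ)/def2-SVP in the gas phase. The blind forecast of -13.0 kcal/mol for the reaction energy in electronic energy between the separate, relaxed molecules of the two sides at ωB97M-V/def2-TZVP//B3LYP-D3(BJ)/def2-SVP in the gas phase was 3.1 kcal/mol too high.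

Now the same saddle point in other kinds of energy. With the vibrational ground level included, going from electronic energy to electronic energy with zero-point energy at B3LYP-D3(BJ)/def2-SVP in the gas phase raises the barrier, counted from the separated molecules, by 1.2 kcal/mol. For the thermal step, going from electronic energy to enthalpy at B3LYP-D3(BJ)/def2-SVP in the gas phase moves the barrier, counted from the separated molecules, by 0.5 kcal/mol, which counts as about the same. The next kind brings a barrier in free energy (harmonic, 1 atm) above the separated molecules at ωB97M-V/def2-TZVP//B3LYP-D3(BJ)/def2-SVP in the gas phase that comes to 33.2 kcal/mol. Grimme's treatment of low modes places each vibration's entropy between that of a harmonic oscillator and that of a free rotor, closer to the rotor the softer the vibration, while zero-point energy and enthalpy stay harmonic. Handled that way, the result is a barrier in free energy (low modes after Grimme, 1 atm) above the separated molecules at ωB97M-V/def2-TZVP//B3LYP-D3(BJ)/def2-SVP in the gas phase that comes to 33.5 kcal/mol. Changing the standard state of the harmonic value leaves a barrier in free energy (harmonic, 1 M) above the separated molecules at ωB97M-V/def2-TZVP//B3LYP-D3(BJ)/def2-SVP in the gas phase that comes to 31.3 kcal/mol.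

Last comes the choice of method on fixed geometries: keeping the structures of the saddle point and of the minima on both sides as B3LYP-D3(BJ)/def2-SVP gave them, the barrier in electronic energy above the separated molecules in the gas phase is 15.4 kcal/mol at B3LYP-D3(BJ)/def2-SVP, 24.7 kcal/mol at B3LYP/6-31G(d), 14.6 kcal/mol at B3LYP-D3(BJ)/6-31G(d), 11.7 kcal/mol at PBE0-D3(BJ)/def2-SVP and 18.5 kcal/mol at ωB97M-V/def2-TZVP.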